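In `CC(C)(CC#N)[C:2]#[CH:5].C[BH:3]C>>CC(C)(CC#N)[C:2](=[CH2:5])[B:3](C)C`, the alkyne carbon C2 carries a carbon with two methyl groups and a methylene arm that ends in the cyano group, while C5 stands at the end of the chain and carries one hydrogen. On the other molecule, B3 carries two methyl groups and H3. As drawn, from left to right, this step is a hydroboration of an alkyne by a free monomeric borane, boron and hydrogen adding to one side over four centres. The left side is two separate molecules, the cyano-bearing alkyne and dimethylborane. The right side is one molecule, an alkene with boron on it. Two bonds are new on the product side, C2-B3 and C5-H3, and one is gone, B3-H3. C2-C5 is drawn triple on the left and double on the right. In the product, the alkene carbon C2 bears B3 and the substituted carbon with its two methyl groups and cyano-tipped arm, and it has no hydrogen on it. The other alkene carbon, C5, is a methylene end, with H3 beside the hydrogen it carried in the alkyne. B3 has three carbon neighbours in the product: its two methyl groups and C2. The geometries come from B3LYP-D3(BJ)/def2-SVP and stay the same at both levels; electronic energies in the gas phase are used throughout; by reaction energy is meant the difference between the separate, relaxed molecules of the two sides. The reaction energy of this step is -49.5 kcal/mol at B3LYP-D3(BJ)/def2-SVP, -46.2 kcal/mol at ωB97M-V/def2-TZVP, a shift of +3.3 kcal/mol. Over 104 counted steps of this class, shifts run from +2.8 kcal/mol to +4.4 kcal/mol in eight cases of ten, with a median of +3.6 kcal/mol; among those counted, this step lies inside that span. On a further step of the class, add 3.6 kcal/mol to the value at B3LYP-D3(BJ)/def2-SVP, and the result estimates that step's reaction energy at ωB97M-V/def2-TZVP, give or take 0.8 kcal/mol, that span's farthest reach from its median; the margin is on the shift between the two levels alone, not on how accurate either level is. This step by the rule: -49.5 kcal/mol plus 3.6 kcal/mol comes to -45.9 kcal/mol; the calculation at ωB97M-V/def2-TZVP has -46.2 kcal/mol, a gap of 0.3 kcal/mol, inside the margin.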